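`C[CH:1]=[O:2].C[C:7](N)=[O:3]`

Four atoms make up the ring in which everything happens: C1, O2, C7 and O3. C1 and O2 are the carbonyl carbon and oxygen of `C[CH:1]=[O:2]`. C7 and O3 are the carbonyl carbon and oxygen of `C[C:7](N)=[O:3]`, where C7 also carries a methyl group and an amino group. In the product `C[C@@H:1]1[O:2][C@@:7](C)(N)[O:3]1` these four atoms alternate, carbon and oxygen, around a four-membered ring.

What must change can be read from the drawings. The bond C7-O2 forms, joining the oxygen of one partner to the carbonyl carbon of the other. The bond O3-C1 forms, making the same kind of link the other way round. Inside each partner the carbonyl bond gives way: C7-O3 drops to a single bond, and C1-O2 drops to a single bond. The whole reaction is `C[CH:1]=[O:2].C[C:7](N)=[O:3]>>C[C@@H:1]1[O:2][C@@:7](C)(N)[O:3]1`.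

Several things are left open by the drawings. Does the path run through an intermediate? Where on the path does the transition state lie? How far has each of the two new bonds come there? How high is the barrier?

To speak of bonds that are neither absent nor complete, a measure is needed: the bond orders are of Wiberg's kind, in the IAO basis and the charges are IAO charges. The energies need a convention as well: what follows is electronic energy at B3LYP-D3(BJ)/def2-SVP in the gas phase wherever nothing else is named, with each barrier counted from the complex of the two partners.

The question of an intermediate comes up at once, with two new bonds to be made. According to the calculation, the path runs in one stage.

Now to the top of the path. The things to look at there are the two distances across the ring, one from the acetaldehyde oxygen to C7, the other from the amide oxygen to C1. The calculation finds that 51% into the stretch of the path in which the bonds change, the electronic energy at B3LYP-D3(BJ)/def2-SVP in the gas phase stands at 44.0 kcal/mol above the complex of the two partners; C7-O2 is 2.04 Å long (bond order 0.20), O3-C1 is 1.67 Å long (0.55).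

Where exactly is the saddle point? In the calculation the transition state comes at 53% of the stretch of the path in which the bonds change, and judged by how far the bond changes have come, the transition state is central.

Which of the two new bonds has come further at that place? The calculation finds that at the transition state, O3-C1 is further along than C7-O2.

When does each new bond pass the middle of its own change? By the calculated bond orders, O3-C1 reaches half of its change at 46% of the stretch of the path in which the bonds change, and C7-O2 reaches half of its change at 66% of that stretch.

Beyond the top the ring goes on closing, and the same two distances and their bond orders are again what to watch. The calculation finds that 76% into the stretch of the path in which the bonds change, the electronic energy at B3LYP-D3(BJ)/def2-SVP in the gas phase stands at 36.0 kcal/mol above the complex of the two partners; C7-O2 is 1.82 Å long (bond order 0.55), O3-C1 is 1.49 Å long (0.83).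

The height of the barrier remains. For the path itself the calculation gives a barrier of 44.0 kcal/mol in electronic energy above the complex of the two partners at B3LYP-D3(BJ)/def2-SVP in the gas phase. On the same geometries, the second calculation gives a barrier of 41.5 kcal/mol in electronic energy above the complex of the two partners at ωB97M-V/def2-TZVP//B3LYP-D3(BJ)/def2-SVP in the gas phase.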